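Question: how high is the barrier when `C[CH:9]=[N+:8]=[N-:2]` adds to `[CH2:3]=[CH:5]COC`, and what does that number depend on?

Read the drawn structures. In the diazo compound C9 carries a methyl group and a hydrogen and is joined through N8 to the terminal nitrogen N2. In the alkene C5 carries the methoxymethyl group, and C3 is a bare methylene end. C9-C5 forms and N2-C3 forms, which closes the ring of `COC[C@H:5]1[CH2:3][N:2]=[N:8][C@@H:9]1C`; the reacting atoms form a ring of five atoms at the transition state. C5-C3 drops to a single bond, and so does C9-N8.

The forecaster reasoned that the methyl group on the dipole carbon should help the addition a little while also getting in its way. It thought that the methoxymethyl group would act as an ordinary alkyl group on the alkene. With neither partner activated, the barrier was expected to lie in the range of a plain alkene meeting a plain diazoalkane. The forecaster expected a strong release of energy because two pi bonds would become two sigma bonds, and it reasoned that the nitrogen-nitrogen double bond would survive in the product.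

A convention comes before any value: energies are given in electronic energy at ωB97M-V/def2-TZVP//B3LYP-D3(BJ)/def2-SVP in the gas phase, unless something else is named, and a barrier is counted from the separated molecules. For the saddle point the calculation finds a barrier in electronic energy above the separated molecules at ωB97M-V/def2-TZVP//B3LYP-D3(BJ)/def2-SVP in the gas phase that comes to 11.9 kcal/mol. On this number, the blind forecast of 16.0 kcal/mol for the barrier in electronic energy above the separated molecules at ωB97M-V/def2-TZVP//B3LYP-D3(BJ)/def2-SVP in the gas phase was 4.1 kcal/mol too high. The product side shows a reaction energy in electronic energy between the separate, relaxed molecules of the two sides at ωB97M-V/def2-TZVP//B3LYP-D3(BJ)/def2-SVP in the gas phase that comes to -42.8 kcal/mol. The blind forecast of -41.0 kcal/mol for the reaction energy in electronic energy between the separate, relaxed molecules of the two sides at ωB97M-V/def2-TZVP//B3LYP-D3(BJ)/def2-SVP in the gas phase was 1.8 kcal/mol too high, which counts as a hit.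

Now the kind of energy is changed, one step at a time. With vibrations in their ground state, going from electronic energy to electronic energy with zero-point energy at B3LYP-D3(BJ)/def2-SVP in the gas phase raises the barrier, counted from the separated molecules, by 1.7 kcal/mol. For the thermal step, going from electronic energy to enthalpy at B3LYP-D3(BJ)/def2-SVP in the gas phase moves the barrier, counted from the separated molecules, by 0.8 kcal/mol, which counts as about the same. The free energy is next, and here the same saddle point has a barrier in free energy (harmonic, 1 atm) above the separated molecules at ωB97M-V/def2-TZVP//B3LYP-D3(BJ)/def2-SVP in the gas phase that comes to 26.5 kcal/mol. Treating the low modes differently yields a barrier in free energy (low modes after Grimme, 1 atm) above the separated molecules at ωB97M-V/def2-TZVP//B3LYP-D3(BJ)/def2-SVP in the gas phase that comes to 26.7 kcal/mol. The standard state of a free energy names the concentration or pressure at which every species is counted, for dissolved species by custom one mole per litre. In that state the computed value is a barrier in free energy (harmonic, 1 M) above the separated molecules at ωB97M-V/def2-TZVP//B3LYP-D3(BJ)/def2-SVP in the gas phase that comes to 24.6 kcal/mol.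

There remains the starting point of the count. The two partners form a complex, and from it the climb is a barrier in electronic energy above the complex of the two partners at ωB97M-V/def2-TZVP//B3LYP-D3(BJ)/def2-SVP in the gas phase that comes to 15.9 kcal/mol. In free energy this zero leaves a barrier in free energy (harmonic, 1 atm) above the complex of the two partners at ωB97M-V/def2-TZVP//B3LYP-D3(BJ)/def2-SVP in the gas phase that comes to 20.1 kcal/mol.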